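`CC1C[C:1](=O)[CH:8](C)[CH2:9][C:4]1=O`

Note to self, for the next time I open this: the ring to keep in mind is the four-atom ring of the reacting atoms at the saddle point, C1, C8, C9 and C4, and the step is `CC1C[C:1](=O)[CH:8](C)[CH2:9][C:4]1=O>>C[CH:8]=[CH2:9].CC1C[C:1](=O)[C:4]1=O`.

Reading the drawing comes next. The reactant is a six-membered carbon ring holding two ketone groups. C1 carries one ketone oxygen and is bonded to C8, which bears a methyl group; C4 carries the other ketone oxygen and is bonded to C9. C8-C1 and C9-C4 break, C1-C4 forms, and C8-C9 rises to a double bond. One piece leaves as `C=CC`. The other, `CC1CC(=O)C1=O`, is a four-membered ring with its two ketone carbons side by side.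

The saddle point and the minima on both sides were optimised at B3LYP-D3(BJ)/def2-SVP in gas phase, and every other level here is a single point on those structures. How high is the barrier at the level of the structures? What do the other two levels give for this same saddle point? How far does each of them stand from the first?

For everything below, the level is B3LYP-D3(BJ)/def2-SVP in the gas phase and the energies are given in electronic energy, unless something else is named; a barrier is counted from the minimum at the reactant end of the path. The calculation gives a barrier of 90.0 kcal/mol in electronic energy above the minimum at the reactant end of the path at B3LYP-D3(BJ)/def2-SVP in the gas phase. Taking the levels as their names suggest, the next one keeps the basis set and has no dispersion term, and the one after it has another functional and another basis set. The first of these two yields a barrier of 89.9 kcal/mol in electronic energy above the minimum at the reactant end of the path at B3LYP/def2-SVP//B3LYP-D3(BJ)/def2-SVP in the gas phase. The second yields a barrier of 92.2 kcal/mol in electronic energy above the minimum at the reactant end of the path at ωB97M-V/def2-TZVP//B3LYP-D3(BJ)/def2-SVP in the gas phase.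

Now the two ends of the path, in the same order of levels. The level of the structures has a 47.1 kcal/mol reaction energy in electronic energy between the minima at the two ends of the path at B3LYP-D3(BJ)/def2-SVP in the gas phase. Next comes a 44.3 kcal/mol reaction energy in electronic energy between the minima at the two ends of the path at B3LYP/def2-SVP//B3LYP-D3(BJ)/def2-SVP in the gas phase. The last entry for the step is a 47.7 kcal/mol reaction energy in electronic energy between the minima at the two ends of the path at ωB97M-V/def2-TZVP//B3LYP-D3(BJ)/def2-SVP in the gas phase.

Back to the barrier, and to the question of how far each single point stands from the level of the structures. Set against B3LYP-D3(BJ)/def2-SVP, B3LYP/def2-SVP//B3LYP-D3(BJ)/def2-SVP moves the barrier, counted from the minimum at the reactant end of the path, by 0.2 kcal/mol, which counts as about the same, both in electronic energy in the gas phase. For the remaining single point, set against B3LYP-D3(BJ)/def2-SVP, ωB97M-V/def2-TZVP//B3LYP-D3(BJ)/def2-SVP raises the barrier, counted from the minimum at the reactant end of the path, by 2.2 kcal/mol, both in electronic energy in the gas phase.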